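I write the step down: `COc1ccccc1[C:8]#[N+:2][N-:6][C:7](C)=[CH2:3]>>COc1ccccc1[C:8]1=[N:2][N:6]=[C:7](C)[CH2:3]1`.

One bond has to form: C8-C3. No bond has to break. N6-C7 rises to a double bond. C7-C3 drops to a single bond. C8-N2 is drawn triple on the left and double on the right.

Now the connections. On the left, an open chain runs from C8 through N2 and N6 to C7 and on to C3. C8 carries the aryl ring, and the methoxy group stands on the ring carbon next to the one bearing C8. C7 carries a methyl group. C3 is a methylene end. N2 bears the formal plus charge and N6 the formal minus charge. C8 and C3 are the two ends of the chain, so a bond between them closes a ring. The right-hand structure has a five-membered ring. In it, C8 has a double bond to N2 and C7 has a double bond to N6. C3 has single bonds to C7 and C8. No formal charge remains there.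

The step drawn here, read from left to right, is a 1,5-electrocyclisation of an N-vinyl nitrile imine.

I fix my terms now, then I walk the path. Energies are given in electronic energy at B3LYP-D3(BJ)/def2-SVP in the gas phase, unless something else is named, and a barrier is counted from the minimum at the reactant end of the path. By bond order is meant the Wiberg bond order in the IAO basis.

I stay with the new bond from here on. The atoms to watch are C8 and C3. At 2% of the stretch of the path in which the bonds change the electronic energy at B3LYP-D3(BJ)/def2-SVP in the gas phase is 14.7 kcal/mol above the minimum at the reactant end of the path, with C8-C3 at 2.72 Å (bond order 0.11).

Where does the transition state lie? The transition state comes at 33% of the stretch of the path in which the bonds change.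

How high is the barrier? The calculation gives a barrier in electronic energy above the minimum at the reactant end of the path at B3LYP-D3(BJ)/def2-SVP in the gas phase that comes to 19.5 kcal/mol. Beside it stands a barrier in electronic energy above the minimum at the reactant end of the path at ωB97M-V/def2-TZVP//B3LYP-D3(BJ)/def2-SVP in the gas phase that comes to 15.7 kcal/mol.

How far has the bond change come at that saddle point? Judged by how far the bond change has come at the transition state, 27% (under 40% early, over 60% late), the transition state is early; the per cent of the stretch says where it lies on the way, which is another measure. The path has a single stage.

At which point of the stretch is C8-C3 half changed? C8-C3 is half changed at 50% of the stretch of the path in which the bonds change.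

I look at C8 and C3 once more. At 49% of the stretch of the path in which the bonds change the electronic energy at B3LYP-D3(BJ)/def2-SVP in the gas phase is 16.4 kcal/mol above the minimum at the reactant end of the path, with C8-C3 at 2.22 Å (bond order 0.53).

At 49% of that stretch the path is not yet at its end: the energy there lies 55.8 kcal/mol above the minimum at the product end of the path. The step has a -39.4 kcal/mol reaction energy in electronic energy between the minima at the two ends of the path at B3LYP-D3(BJ)/def2-SVP in the gas phase. With the geometries unchanged, a better level, ωB97M-V/def2-TZVP, gives this step a reaction energy of -50.1 kcal/mol.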